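`[N:4]1([C:5]([CH2:7][NH2:2])=[O:1])[C@@H:3](c2n(c(Nc3ccc(c(Cl)c3)F)c(n2)-c2ccc(F)cc2)C[CH2:6]1)C(C)C`

Start with what sits on either side of the amide nitrogen N4: the plain methylene C6 on one hand and, on the other, the ring methine C3, which carries an isopropyl group and an imidazole carbon. Across the moving bond, the carbonyl carbon C5 holds O1 and a short aminomethyl arm, C7 with N2. Here is the whole molecule, with its fluorophenyl and chlorofluoroanilino groups on the imidazole, well out from that bond: `[N:4]1([C:5]([CH2:7][NH2:2])=[O:1])[C@@H:3](c2n(c(Nc3ccc(c(Cl)c3)F)c(n2)-c2ccc(F)cc2)C[CH2:6]1)C(C)C`

The step is a turn around the carbon-nitrogen bond in a tertiary amide. The bond in question is C5-N4, and N4 belongs to the saturated ring fused to the imidazole. The source of the geometries and energies is the neural network potential OrbMol v2.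

The forecaster began from the cost of losing the link between nitrogen and carbonyl in a gas-phase tertiary amide, then looked for what would trim it. Strain between C3 and the amide plane seemed to twist and destabilise the start a little, with the isopropyl group presumably sitting axial to relieve it. The saddle also relieved crowding, and the pyramidalised lone pair on N4 could accept a hydrogen bond from the amine of N2, which put the barrier somewhat below the usual cost. For the end against the start, sterics alone argued for placing O1 rather than C7 beside C3, which would make the end slightly lower. Yet the start let N2 donate a hydrogen bond to the imidazole ring nitrogen, while the end brought O1 up against the lone pair of that same nitrogen, and in vacuum the forecaster judged these electrostatic effects slightly stronger and placed the end a little higher. At the saddle, C5-N4 was expected to lose its partial double-bond character and lengthen.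

Numbers mean gas-phase electronic energy, measured from the starting minimum, unless noted. The calculation returns a 13.3 kcal/mol barrier in electronic energy. One initial conformer underlies the barrier. The guess for the barrier in electronic energy, 16.0 kcal/mol, proved 2.7 kcal/mol too high. Just one of the two paths over the top was followed. The climb costs a free energy barrier of 12.4 kcal/mol at 298 K (low modes after Grimme).

Now the two ends of the path. The second minimum sits 2.6 kcal/mol above the first in electronic energy. The guess for end minus start in electronic energy, 0.8 kcal/mol, ended up 1.8 kcal/mol too low. In free energy at 298 K the end lies at 2.1 kcal/mol against the start. That leaves 10.7 kcal/mol in electronic energy for the reverse step.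

The shape along the way comes next, starting from the carbonyl. The side of O1 is held by C6 in the first minimum and by C3 in the second minimum. The torsion angle O1-C5-N4-C6 runs from about -10° in the first minimum to 45° at the transition state and to about 155° in the second minimum. The torsion angle O1-C5-N4-C3 moves from about 180° through -76° at the transition state to about 0°. At the transition state C6 and C3 straddle the carbonyl plane and lean toward O1. The sum of the three bond angles at N4 is 359° in the first minimum, about 330° in the transition state and 355° in the second minimum. In the first minimum C5-O1 is 1.22 Å, at the saddle point 1.20 Å, in the second minimum 1.21 Å. The potential was built to copy ωB97M-V/def2-TZVPD. C5-C7 turns as well on the way, and the torsion N4-C5-C7-N2 is about 110° in the first minimum, -12° in the transition structure and about -70° in the second minimum. C5-N4 moves from 1.37 Å through 1.45 Å at the saddle point to 1.38 Å. For the axis at the saddle point the guess came to 1.44 Å, 0.01 Å too short.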